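How high is the barrier of the step `COC(=O)[C:2]#[N+:4][N-:5]C.CC[C:1](C)=[CH2:7]>>CC[C@:1]1(C)[C:2](C(=O)OC)=[N:4][N:5](C)[CH2:7]1`, and how does the number depend on the kind of energy and on the starting point of the count?

C2 carries the ester group and is drawn triply bonded to N4, which bears the formal positive charge. N5 carries a methyl group and the formal negative charge. In the alkene, C1 carries a methyl and an ethyl group, and C7 is a bare methylene end. C2-C1 and N5-C7 form, C1-C7 drops to a single bond, C2-N4 drops to a double bond, and a ring of five atoms closes. The step drawn here, read from left to right, is a 1,3-dipolar cycloaddition of a nitrile imine to an alkene.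

The forecaster reasoned that the ester group on C2 would narrow the orbital gap to the alkyl-substituted alkene. It reasoned that the alkene would be only weakly activated and that building a quaternary carbon at C1 would cost energy at the saddle point. The forecaster expected a barrier somewhat above that of a terminal monosubstituted alkene. The forecaster argued that two pi bonds would be traded for two new sigma bonds while a carbon-nitrogen double bond would stay in the ring. It expected the loss of the dipole's charge separation and the closing of the five-membered ring to make the step strongly exothermic.

From here on, energies are given in electronic energy at ωB97M-V/def2-TZVP//B3LYP-D3(BJ)/def2-SVP in the gas phase and a barrier is counted from the separated molecules, unless something else is named. The calculation gives a 10.4 kcal/mol barrier above the separated molecules, in electronic energy at ωB97M-V/def2-TZVP//B3LYP-D3(BJ)/def2-SVP in the gas phase. The blind forecast of 13.0 kcal/mol for the barrier in electronic energy above the separated molecules at ωB97M-V/def2-TZVP//B3LYP-D3(BJ)/def2-SVP in the gas phase was 2.6 kcal/mol too high.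

The kinds of energy come next, one after the other. Zero-point energy brings an 11.2 kcal/mol barrier above the separated molecules, in electronic energy with zero-point energy at ωB97M-V/def2-TZVP//B3LYP-D3(BJ)/def2-SVP in the gas phase. Enthalpy brings a 10.8 kcal/mol barrier above the separated molecules, in enthalpy at ωB97M-V/def2-TZVP//B3LYP-D3(BJ)/def2-SVP in the gas phase.

The free energy of activation is the enthalpy of activation minus the temperature times the entropy of activation. The harmonic treatment yields a 24.3 kcal/mol barrier above the separated molecules, in free energy (harmonic, 1 atm) at ωB97M-V/def2-TZVP//B3LYP-D3(BJ)/def2-SVP in the gas phase. The low modes after Grimme yield a 24.7 kcal/mol barrier above the separated molecules, in free energy (low modes after Grimme, 1 atm) at ωB97M-V/def2-TZVP//B3LYP-D3(BJ)/def2-SVP in the gas phase. The other standard state gives the harmonic treatment a 22.4 kcal/mol barrier above the separated molecules, in free energy (harmonic, 1 M) at ωB97M-V/def2-TZVP//B3LYP-D3(BJ)/def2-SVP in the gas phase. For the low modes after Grimme, that standard state gives a 22.8 kcal/mol barrier above the separated molecules, in free energy (low modes after Grimme, 1 M) at ωB97M-V/def2-TZVP//B3LYP-D3(BJ)/def2-SVP in the gas phase.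

The count can also start from the complex of the two partners, the minimum at the reactant end of the path. From that zero the saddle point stands at a 14.2 kcal/mol barrier above the complex of the two partners, in electronic energy at ωB97M-V/def2-TZVP//B3LYP-D3(BJ)/def2-SVP in the gas phase. In free energy the same zero has a 16.1 kcal/mol barrier above the complex of the two partners, in free energy (low modes after Grimme, 1 M) at ωB97M-V/def2-TZVP//B3LYP-D3(BJ)/def2-SVP in the gas phase. Counted from the complex of the two partners the barrier in electronic energy at B3LYP-D3(BJ)/def2-SVP in the gas phase is 6.4 kcal/mol higher than counted from the separated molecules. The depth of the complex is no sharp number here: in a double-zeta basis close partners borrow each other's basis functions, and that lowers both the complex and the transition state by a few kcal/mol against the separated molecules.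

The step leads to `CC[C@@:1]1(C)[CH2:7][N:5](C)[N:4]=[C:2]1C(=O)OC`, with C1 now a ring atom bonded to C2 and C7. The path ends with a reaction energy of -67.3 kcal/mol between the minima at the two ends of the path, in electronic energy at ωB97M-V/def2-TZVP//B3LYP-D3(BJ)/def2-SVP in the gas phase. The geometry method has a reaction energy of -60.7 kcal/mol between the minima at the two ends of the path, in electronic energy at B3LYP-D3(BJ)/def2-SVP in the gas phase. The full separation of both sides has a reaction energy of -71.6 kcal/mol between the separate, relaxed molecules of the two sides, in electronic energy at ωB97M-V/def2-TZVP//B3LYP-D3(BJ)/def2-SVP in the gas phase. The blind forecast of -48.0 kcal/mol for the reaction energy in electronic energy between the separate, relaxed molecules of the two sides at ωB97M-V/def2-TZVP//B3LYP-D3(BJ)/def2-SVP in the gas phase was 23.6 kcal/mol too high.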